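`C[C:4](=O)[O:9]/[CH:3]=[C:2](/Cl)[C:8](C)=[O:7]`

The reacting atoms carry few groups. An acetyl group sits on O9, with its carbonyl carbon C4 bearing a methyl group and a double-bonded oxygen. O9 is attached to C3, which bears one hydrogen. Next along the chain comes C2, which bears a chlorine atom. C8 follows, bearing a methyl group and the ketone oxygen O7. The whole change is drawn as `C[C:4](=O)[O:9]/[CH:3]=[C:2](/Cl)[C:8](C)=[O:7]>>C[C:4](=O)[O:7]/[C:8](C)=[C:2](/Cl)[CH:3]=[O:9]`. The step drawn here, read from left to right, is a 1,5-shift of an acyl group between the two oxygens of an enol ester of a 1,3-dicarbonyl compound.

The drawing shows which bonds must change. O7-C4 forms and O9-C4 breaks, which moves the acetyl group to the far end of the chain. In the chain itself, C8-C2 rises to a double bond and C2-C3 drops to a single bond. C3-O9 rises to a double bond and O7-C8 drops to a single bond.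

From these structures the forecaster pictured C4 passing from O9 to O7 across the conjugated chain. The forecaster reasoned that enol esters of a ketone and of an aldehyde should lie close in energy. The transition state should then sit near the middle of the path. The forecaster expected O7 to approach C4 first and build a tetrahedral-like carbon with three oxygens around it, and O9 should detach only then. The forecaster concluded that the path would run in two stages through one transition state. The forecaster also estimated the height of the barrier for a step of this kind with no catalyst.

Now the path itself. The level is B3LYP-D3(BJ)/def2-SVP in the gas phase and the energies are given in electronic energy, unless something else is named; a barrier is counted from the minimum at the reactant end of the path. The bond orders are of Wiberg's kind, in the IAO basis. The atoms to watch are C4 and its two oxygens, O7 and O9: at 3% of the stretch of the path in which the bonds change the electronic energy at B3LYP-D3(BJ)/def2-SVP in the gas phase is 2.4 kcal/mol above the minimum at the reactant end of the path, with O7-C4 at 2.33 Å (bond order 0.06), O9-C4 at 1.43 Å (0.88).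

Where does the transition state lie? The transition state comes at 49% of the stretch of the path in which the bonds change. The blind forecast that the transition state would be central holds: the two forming and breaking bonds have made 50% of their change in bond order at the transition state, on average: by that measure (under 40% early, over 60% late) it is central; where it lies on the way, in per cent of the stretch, is another measure.

Do O7-C4 and O9-C4 change together or one after the other? O7-C4 is half changed at 52% of the stretch of the path in which the bonds change, and O9-C4 is half changed at 46% of that stretch. The blind forecast that O7-C4 would change before O9-C4 along the path has the numbers leaning against it: they put O9-C4 ahead, though not by enough on every measure for a firm call. On the course of the path as a whole, the forecast that the path would run in two stages does not hold: the path has a single stage.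

How high is the barrier? The calculation gives a 15.6 kcal/mol barrier in electronic energy above the minimum at the reactant end of the path at ωB97M-V/def2-TZVP//B3LYP-D3(BJ)/def2-SVP in the gas phase. The path itself has a 13.1 kcal/mol barrier in electronic energy above the minimum at the reactant end of the path at B3LYP-D3(BJ)/def2-SVP in the gas phase. The blind forecast of 30.0 kcal/mol for the barrier in electronic energy above the minimum at the reactant end of the path at B3LYP-D3(BJ)/def2-SVP in the gas phase came out 16.9 kcal/mol too high.

The next place to look at O7-C4 and O9-C4 lies on the descent: at 76% of the stretch of the path in which the bonds change the electronic energy at B3LYP-D3(BJ)/def2-SVP in the gas phase is 6.0 kcal/mol above the minimum at the reactant end of the path, with O7-C4 at 1.48 Å (bond order 0.81), O9-C4 at 2.14 Å (0.12). The point at 76% of that stretch is not the path's end: its energy stands 6.6 kcal/mol above the minimum at the product end of the path. The step has a reaction energy in electronic energy between the minima at the two ends of the path at B3LYP-D3(BJ)/def2-SVP in the gas phase that comes to -0.6 kcal/mol.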